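`[CH:5]#[N+:1][O-:4].COC(=O)[C:8](SC)=[CH2:9]`

Look at the ring of five reacting atoms at the saddle point: C5, N1, O4, C8 and C9. Where do those atoms come from? Here is the step as drawn: `[CH:5]#[N+:1][O-:4].COC(=O)[C:8](SC)=[CH2:9]>>COC(=O)[C@@:8]1(SC)[O:4][N:1]=[CH:5][CH2:9]1`. On the left you have two molecules. One of them, `[CH:5]#[N+:1][O-:4]`, is a chain of three heavy atoms: C5 carries one hydrogen and a triple bond to N1, and N1 carries O4. The formal charges are drawn as plus on N1 and minus on O4. The other, `[CH2:9]=[C:8](SC)C(=O)OC`, has a carbon-carbon double bond, C9-C8. C9 is a methylene end with two hydrogens. C8 carries a methyl ester group and a methylthio group, both on that one carbon.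

What has to happen to get from left to right? Read the product, `COC(=O)[C@:8]1(SC)[CH2:9][CH:5]=[N:1][O:4]1`, atom by atom. It has a five-membered ring: O4 is joined to N1, N1 to C5, C5 to C9, C9 to C8, and C8 back to O4. The formal charges are gone. Which end of the chain meets which end of the double bond? O4 ends up on C8, the carbon with the two groups, and C5 ends up on the methylene end, C9. So two bonds form, C5-C9 and O4-C8. C5 keeps its hydrogen, and C5-N1, a triple bond on the left, is a double bond on the right. N1-O4 is drawn as a single bond on both sides. And C8? In the product it bears the ester group, the methylthio group, O4 and C9, four different groups, so it is a stereocentre, drawn with one configuration.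

All of this happens in the same step, and at the transition state the ester carbonyl group is s-trans to the reacting C9-C8 double bond. How high is the barrier to that saddle point?

Each number in a solvent rests on single points at the gas-phase geometries, in electronic energy at B3LYP-D3(BJ)/def2-SVP, and is set against the gas phase; the barrier is counted from the complex of the two partners; up to 0.5 kcal/mol counts as about the same. The calculation gives this step a barrier of 10.0 kcal/mol in the gas phase. Acetonitrile raises the barrier by 1.0 kcal/mol in the conductor-like model and raises it by 0.7 kcal/mol in SMD. Toluene raises the barrier by 0.6 kcal/mol in the conductor-like model and raises it by 0.4 kcal/mol in SMD: the second counts as about the same as in the gas phase. In the conductor-like model the barrier comes out about the same in acetonitrile and in toluene: 0.4 kcal/mol apart. By charge is meant the IAO charge. The labelled atoms, as drawn, are C5, N1, O4, C8 and C9: C5-C9 and O4-C8 form between them, C5-N1 drops to a double bond and C9-C8 drops to a single bond. At the transition state the labelled atoms bear 0.18 e less charge, signs aside, than at the reactant end of the path. Of every 100 steps computed alike whose labelled atoms bear over 0.10 e less charge, signs aside, at the transition state, acetonitrile in the conductor-like model lowers the barrier in 31, leaves it about the same in 36 and raises it in 33: this step is one of the 33 with the higher barrier; in SMD acetonitrile raises this step's barrier.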